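`CC[C:8](=[O:6])[SiH:5](C)C`

Which groups sit at the reacting atoms? C8 is a carbonyl carbon that bears an ethyl group, is double-bonded to O6 and is singly bonded to Si5, and Si5 carries one hydrogen and two methyl groups. The reactant is `CC[C:8](=[O:6])[SiH:5](C)C`, and the product is `CC[C:8][O:6][SiH:5](C)C`.

As drawn, from left to right, this step is a 1,2-shift of silicon from carbon to oxygen in an acylsilane.

What is each molecule? The reactant is a neutral acylsilane, with Si5 attached directly to the carbonyl carbon. The product is a neutral carbene: C8 has two bonds as drawn, one to the ethyl group and one to O6, and no formal charge stands on any atom. O6, a terminal atom in the reactant, is a bridge between C8 and Si5 in the product.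

Which bonds change? Si5-O6 is a new bond, and Si5-C8 breaks. C8-O6 drops to a single bond.

A reaction energy is the difference between the reactant and the product, each at its lowest located minimum; one set of geometries, optimised at B3LYP-D3(BJ)/def2-SVP, serves both levels; the comparison is of electronic energies in the gas phase.

The reaction energy of this step is 25.6 kcal/mol at M06-2X/def2-TZVP, 25.9 kcal/mol at ωB97M-V/def2-TZVP; the shift is +0.3 kcal/mol.

Within the class, over 105 counted steps, the median shift is +0.6 kcal/mol, with eight of ten between +0.3 kcal/mol and +0.8 kcal/mol; this step, one of those counted, lies at the lower end of that span.

For a further step in this class, the estimate of the reaction energy at ωB97M-V/def2-TZVP is the value at M06-2X/def2-TZVP plus 0.6 kcal/mol, usually to within 0.3 kcal/mol, that span's farthest reach from its median; the margin tells how well the one level can stand in for the other in this class, not how accurate either is.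

Applied to this step, the rule turns 25.6 kcal/mol into 26.2 kcal/mol (plus 0.6 kcal/mol), against 25.9 kcal/mol at ωB97M-V/def2-TZVP, a gap of 0.3 kcal/mol, inside the margin.

How often such an estimate holds was counted on some computed cases of the class; for further cases it may hold less often.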